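Start with the chain of three nitrogens in `CC(=O)[N-:4]/[N+:8](C)=[N:3]/C(F)F`. N4 carries an acetyl group and the formal negative charge. N8, in the middle of the chain, carries a methyl group and the formal positive charge. N3 carries a difluoromethyl group and is drawn with a double bond to N8, while N4-N8 is drawn as a single bond. The other partner, `FC(F)[C:1]#[CH:2]`, is a terminal alkyne: C2 carries one hydrogen, and C1 carries a second difluoromethyl group. So each end of the chain has a substituent of its own, and the two alkyne carbons differ from each other.

The reaction as drawn is `CC(=O)[N-:4]/[N+:8](C)=[N:3]/C(F)F.FC(F)[C:1]#[CH:2]>>CC(=O)[N:4]1[N:8](C)[N:3](C(F)F)[CH:2]=[C:1]1C(F)F`.

Which end of the chain meets which alkyne carbon? The drawn product settles that: N3 bonds to C2, the carbon with the hydrogen, and N4 bonds to C1, the carbon with the difluoromethyl group. N8 keeps both of its nitrogen neighbours and its methyl group, and it makes no new bond to carbon. The product is a five-membered ring of three nitrogens in a row and two carbons, and it is drawn with no formal charges. Its one double bond lies between the two carbons. In the ring, the acetyl group on N4 stands next to the difluoromethyl group on C1, and the methyl group on N8 lies between the acetyl and the other difluoromethyl group. Both new bonds belong to this one step, and at the transition state the reacting atoms form a ring of five atoms.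

Each number in a solvent rests on single points at the gas-phase geometries, in electronic energy at B3LYP-D3(BJ)/def2-SVP, and is set against the gas phase; the barrier is counted from the complex of the two partners; up to 0.5 kcal/mol counts as about the same. The calculation gives this ring closure a barrier of 15.0 kcal/mol in the gas phase. The conductor-like model lowers the barrier by 0.5 kcal/mol in acetonitrile and lowers it by 0.2 kcal/mol in toluene: both count as about the same as in the gas phase. Both difluoromethyl groups stay on their atoms through this step, on N3 and on C1. SMD lowers the barrier by 0.9 kcal/mol in acetonitrile and lowers it by 0.6 kcal/mol in toluene. Which of the two continuum models is used, the conductor-like one or SMD, moves the barrier by no more than 0.5 kcal/mol for either solvent. The acetyl group stays on N4 and the methyl group stays on N8. The charges are IAO charges. The labelled atoms are N3, N4 and N8 of the nitrogen chain and C1 and C2 of the alkyne: N3-C2 and N4-C1 form, N3-N8 drops to a single bond, and C2-C1 drops to a double bond. The labelled atoms bear 0.27 e less charge, whatever its sign, at the transition state than at the reactant end of the path. Of every 100 steps computed alike whose labelled atoms bear over 0.10 e less charge, signs aside, at the transition state, acetonitrile in the conductor-like model lowers the barrier in 31, leaves it about the same in 35 and raises it in 34: this step is one of the 35 with about the same barrier; in SMD acetonitrile lowers this step's barrier.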